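Which bonds have to be made and broken, label by label, in `FC(F)(F)[C:3]#[N+:8][O-:7].FC(F)(F)Oc1ccc([C:4]#[N:1])cc1>>FC(F)(F)Oc1ccc(-[c:4]2[o:7][n:8][c:3](C(F)(F)F)[n:1]2)cc1`? As drawn, from left to right, this step is a 1,3-dipolar cycloaddition of a nitrile oxide to a nitrile.

Two bonds have to be made: C3-N1 and O7-C4. None has to be broken outright. C3-N8 is drawn as a triple bond and drops to a double bond. N1-C4 is also drawn as a triple bond and drops to a double bond.

Which molecules carry these atoms? The nitrile oxide `[O-:7][N+:8]#[C:3]C(F)(F)F` holds a chain of three atoms, C3, N8 and O7, with a formal positive charge on N8 and a formal negative charge on O7. The nitrile `[N:1]#[C:4]c1ccc(OC(F)(F)F)cc1` is a benzonitrile, and its cyano group consists of C4 and N1.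

What sits at the reacting atoms? C3 bears a trifluoromethyl group as its sole substituent. O7 is bonded to N8 and to nothing else. C4 bears the benzene ring, and para to C4 on that ring stands a trifluoromethoxy group, attached through its oxygen. N1 is bonded to C4 and to nothing else. Each carbon that reacts thus takes the heteroatom of the other molecule: C3 takes N1, and C4 takes O7.

What is new in the product `FC(F)(F)Oc1ccc(-[c:4]2[n:1][c:3](C(F)(F)F)[n:8][o:7]2)cc1`? A five-membered ring runs from C4 through O7, N8, C3 and N1 back to C4, and the formal charges are gone. C3 now bears the trifluoromethyl group as a ring carbon, and C4 bears the substituted benzene ring as a ring carbon.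

Geometries from B3LYP-D3(BJ)/def2-SVP; on them electronic energies in the gas phase, barriers from the separated molecules. +2.6 kcal/mol: by so much this step's barrier moves from B3LYP-D3(BJ)/def2-SVP, 9.5 kcal/mol, to B3LYP-D3(BJ)/def2-TZVP, 12.1 kcal/mol. The class's own record, 32 steps computed alike: a median move of +2.8 kcal/mol, eight of ten from +1.9 kcal/mol to +3.6 kcal/mol: this step lies inside that span. Add the class's median to a barrier at B3LYP-D3(BJ)/def2-SVP: in eight of ten or more of these steps the sum lay within 0.9 kcal/mol of the barrier at B3LYP-D3(BJ)/def2-TZVP; on a next step of the class allow for as much. On this step itself 9.5 kcal/mol with the median added gives 12.3 kcal/mol, 0.2 kcal/mol from the 12.1 kcal/mol at B3LYP-D3(BJ)/def2-TZVP: within that allowance; taken as it is, the barrier at B3LYP-D3(BJ)/def2-SVP misses that at B3LYP-D3(BJ)/def2-TZVP by 2.6 kcal/mol; this step is one of the 32 steps counted.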